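At the reactant end of the path stand two molecules with no bond between them, `Cl[C:5]#[N+:2][N-:1]c1ccccc1` and `C1CC1[CH:8]=[CH2:3]`. In the nitrogen-containing molecule, C5 carries a chlorine atom and is triply bonded to N2, which bears a formal positive charge. N2 is joined to N1, which bears a formal negative charge and a phenyl group. In the other molecule, C8 carries a cyclopropyl group and one hydrogen, and it is doubly bonded to C3, a methylene end. The whole change, as drawn, is `Cl[C:5]#[N+:2][N-:1]c1ccccc1.C1CC1[CH:8]=[CH2:3]>>Cl[C:5]1=[N:2][N:1](c2ccccc2)[CH2:3][C@@H:8]1C1CC1`. The step drawn here, read from left to right, is a 1,3-dipolar cycloaddition of a nitrile imine to an alkene.

Two bonds form, C5-C8 and N1-C3, while C8-C3 drops to a single bond and C5-N2 to a double bond. Both new bonds end on the atoms of the carbon-carbon double bond, so the two molecules become one. The product drawn holds a five-membered ring of three carbon and two nitrogen atoms. Its chlorine atom stays on C5, its phenyl group on N1 and its cyclopropyl group on C8, while C3 keeps its two hydrogens as a methylene group of the ring. The formal charges on N2 and N1 are absent from the drawn product. Each side of the arrow counts the same atoms: the step adds nothing and loses nothing.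

The path can now be followed from the reactant end, and two conventions apply. The setting, unless another is named: electronic energy, B3LYP-D3(BJ)/def2-SVP, the gas phase, with a barrier measured from the complex of the two partners. The bond orders are of Wiberg's kind, in the IAO basis.

Take the atom pairs of the two new bonds, C5 with C8 and N1 with C3. Once 24% of the stretch of the path in which the bonds change lies behind, the electronic energy at B3LYP-D3(BJ)/def2-SVP in the gas phase has come to 6.1 kcal/mol above the complex of the two partners; C5-C8 measures 2.49 Å (bond order 0.14), N1-C3 measures 2.57 Å (0.12).

Where along this stretch does the transition state lie? The transition state comes at 32% of the stretch of the path in which the bonds change. How high does it stand? The calculation gives a barrier of 6.3 kcal/mol above the complex of the two partners, in electronic energy at B3LYP-D3(BJ)/def2-SVP in the gas phase. Beside it stands a barrier of 9.3 kcal/mol above the complex of the two partners, in electronic energy at ωB97M-V/def2-TZVP//B3LYP-D3(BJ)/def2-SVP in the gas phase. How far have the two forming bonds travelled at that saddle point? At the transition state the two forming bonds stand, on average, at 19% of their change in bond order; under 40% counts as early and over 60% as late, so it is early; the per cent of the stretch measures something else, the place on the way. Along the path the bonds change in one stage.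

Look again at C5 with C8 and at N1 with C3. Once 97% of the stretch of the path in which the bonds change lies behind, the electronic energy at B3LYP-D3(BJ)/def2-SVP in the gas phase has come to 41.2 kcal/mol below the complex of the two partners; C5-C8 measures 1.60 Å (bond order 0.94), N1-C3 measures 1.67 Å (0.88). At 97% of that stretch the path is not yet at its end: the energy there lies 22.9 kcal/mol above the minimum at the product end of the path. The step as a whole has a reaction energy that comes to -64.1 kcal/mol between the minima at the two ends of the path, in electronic energy at B3LYP-D3(BJ)/def2-SVP in the gas phase.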